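`C[C@:3](c1cccc(Cl)c1)([CH2:5][CH:6]=[CH2:8])[CH:7]=[CH2:2]`

I start with what is drawn. C3 carries a methyl group, a chlorinated phenyl ring, a vinyl unit made of C7 and C2, and an allyl chain that enters through C5. That makes C3 a quaternary carbon. C5 is a methylene, and C6 and C8 finish the chain as a terminal alkene. C2 and C8 are both methylene ends. Here is the step: `C[C@:3](c1cccc(Cl)c1)([CH2:5][CH:6]=[CH2:8])[CH:7]=[CH2:2]>>C/[C:3](c1cccc(Cl)c1)=[CH:7]\[CH2:2][CH2:8][CH:6]=[CH2:5]`. The step drawn here, read from left to right, is a Cope rearrangement.

I commit to the bonds. C8-C2 forms. C5-C3 breaks. C6-C5 rises to a double bond. C3-C7 rises to a double bond. C8-C6 drops to a single bond. C7-C2 drops to a single bond too. The reacting atoms form a ring of six atoms, and its shape at the transition state is a boat.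

What should the climb cost? The forecaster reasoned that C3 would take on some radical or allylic character in a lengthening C5-C3. It reasoned that the aryl ring would stabilize that stretched bond through delocalization. The forecaster thought this would lower the barrier. It also expected the breaking of C5-C3 to bring relief at the quaternary carbon. The forecaster judged that the boat would pay for eclipsing and should lie well above a chair path. The forecaster reasoned that the boat barrier would equal a chair estimate plus that penalty.

What about the end of the step? The forecaster expected the product to gain a trisubstituted alkene conjugated with the aryl ring. It expected the loss of the quaternary center to favor the product too. The forecaster concluded that the step would clearly release energy.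

Now I fix the count: energies are given in electronic energy at ωB97M-V/def2-TZVP//B3LYP-D3(BJ)/def2-SVP in the gas phase and a barrier is counted from the reactant at its lowest located minimum, unless something else is named. The calculation finds a barrier that comes to 45.0 kcal/mol in electronic energy above the reactant at its lowest located minimum at ωB97M-V/def2-TZVP//B3LYP-D3(BJ)/def2-SVP in the gas phase. The blind forecast of 36.0 kcal/mol for the barrier in electronic energy above the reactant at its lowest located minimum at ωB97M-V/def2-TZVP//B3LYP-D3(BJ)/def2-SVP in the gas phase proved 9.0 kcal/mol too low.

I move the zero next. The reactant end of this path is a minimum of its own. That zero yields a barrier that comes to 44.4 kcal/mol in electronic energy above the minimum at the reactant end of the path at ωB97M-V/def2-TZVP//B3LYP-D3(BJ)/def2-SVP in the gas phase.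

Now I keep the structures and swap the method. Level after level on the same structures (the saddle point and the minima on both sides, from B3LYP-D3(BJ)/def2-SVP), the barrier in electronic energy above the reactant at its lowest located minimum in the gas phase reads 35.2 kcal/mol at B3LYP-D3(BJ)/def2-SVP, 43.0 kcal/mol at M06-2X/6-31G(d), 45.2 kcal/mol at ωB97X-D/def2-SVP and 45.0 kcal/mol at ωB97M-V/def2-TZVP. I take the shifts one at a time. In electronic energy in the gas phase, the change from B3LYP-D3(BJ)/def2-SVP to M06-2X/6-31G(d)//B3LYP-D3(BJ)/def2-SVP raises the barrier, counted from the reactant at its lowest located minimum, by 7.8 kcal/mol. In electronic energy in the gas phase, the change from B3LYP-D3(BJ)/def2-SVP to ωB97X-D/def2-SVP//B3LYP-D3(BJ)/def2-SVP raises the barrier, counted from the reactant at its lowest located minimum, by 10.0 kcal/mol.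

Then I change the medium. The barrier, counted from the reactant at its lowest located minimum, moves by 0.3 kcal/mol on the way from the gas phase into a conductor-like polarizable continuum model of toluene, at B3LYP-D3(BJ)/def2-SVP, in electronic energy: the two values count as about the same. I try the second model of that solvent: the barrier, counted from the reactant at its lowest located minimum, moves by 0.6 kcal/mol on the way from the gas phase into the SMD (solvation model based on density) continuum model of toluene, at B3LYP-D3(BJ)/def2-SVP, in electronic energy: the two values count as about the same. I go on to the other solvent: the barrier, counted from the reactant at its lowest located minimum, moves by 0.6 kcal/mol on the way from the gas phase into a conductor-like polarizable continuum model of acetonitrile, at B3LYP-D3(BJ)/def2-SVP, in electronic energy: the two values count as about the same. One model remains: the barrier, counted from the reactant at its lowest located minimum, moves by 1.0 kcal/mol on the way from the gas phase into the SMD (solvation model based on density) continuum model of acetonitrile, at B3LYP-D3(BJ)/def2-SVP, in electronic energy: the two values count as about the same.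

Where does the step lead? The step delivers a -3.3 kcal/mol reaction energy in electronic energy between the reactant and the product, each at its lowest located minimum at ωB97M-V/def2-TZVP//B3LYP-D3(BJ)/def2-SVP in the gas phase. The blind forecast of -10.0 kcal/mol for the reaction energy in electronic energy between the reactant and the product, each at its lowest located minimum at ωB97M-V/def2-TZVP//B3LYP-D3(BJ)/def2-SVP in the gas phase proved 6.7 kcal/mol too low. The path has a -3.7 kcal/mol reaction energy in electronic energy between the minima at the two ends of the path at ωB97M-V/def2-TZVP//B3LYP-D3(BJ)/def2-SVP in the gas phase. I also note a -6.1 kcal/mol reaction energy in electronic energy between the minima at the two ends of the path at B3LYP-D3(BJ)/def2-SVP in the gas phase.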